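`O=C1CC[N+:1](=[CH2:4])[N-:7]1.CO[C:6](C)=[CH2:2]>>CO[C@@:6]1(C)[CH2:4][N:1]2CCC(=O)[N:7]2[CH2:2]1`

`O=C1CC[N+:1](=[CH2:4])[N-:7]1.C[C:6](CO)=[CH2:2]>>C[C@@:6]1(CO)[CH2:4][N:1]2CCC(=O)[N:7]2[CH2:2]1`

As drawn, from left to right, either reaction is a 1,3-dipolar cycloaddition of an azomethine imine to an alkene.

The methoxy member and the hydroxymethyl member start from the same azomethine imine, a five-membered ring that holds a carbonyl group and two neighbouring nitrogens. N1 carries the positive charge and a double bond out of the ring to the methylene carbon C4. N7 carries the negative charge and is bonded to the carbonyl carbon. The partner in each case is an alkene with a methylene end, C2, and an inner carbon, C6, that bears a methyl group and one other group. The bond changes are the same in both members: C4-C6 forms, N7-C2 forms, C4-N1 drops to a single bond and C6-C2 drops to a single bond. The one thing changed is the second group on C6, an atom that gains a bond. In the methoxy member, that group is methoxy, with its oxygen bonded straight to C6. In the hydroxymethyl member, it is hydroxymethyl, with a methylene carbon bonded to C6 and the hydroxyl oxygen on that carbon. Each product is a neutral bicycle, two five-membered rings sharing the nitrogen-nitrogen bond. The new ring runs through C6, C4, N1, N7 and C2, and C6 keeps both of its groups.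

The geometries come from the gas phase for both media; a gap is called only where it is larger than 1.0 kcal/mol; for either member a barrier is the height above the separated molecules; all barriers here are electronic energies from one level, B3LYP-D3(BJ)/def2-SVP.

The barriers in the gas phase are 13.4 kcal/mol for the methoxy member and 6.3 kcal/mol for the hydroxymethyl member; the gap is 7.1 kcal/mol, and the lower barrier is the hydroxymethyl member's.

In a conductor-like polarizable continuum model of toluene, the methoxy member has a barrier of 16.3 kcal/mol and the hydroxymethyl member one of 9.4 kcal/mol: the hydroxymethyl member has the lower barrier, by 6.9 kcal/mol.

Going from the gas phase to the conductor-like model of toluene, the barrier of the methoxy member moves by +2.9 kcal/mol, that of the hydroxymethyl member by +3.1 kcal/mol; taken as the hydroxymethyl member's barrier less the methoxy member's, the gap is -7.1 kcal/mol in the gas phase and -6.9 kcal/mol in the conductor-like model of toluene, a move of 0.2 kcal/mol.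

Taking the counted pairs of the class together, 105 pairs of 134 reactions, the same change of medium moves a barrier by 2.2 kcal/mol in the median and a pair's gap by 0.4 kcal/mol, sizes without sign; eight of ten gaps move by 0.7 kcal/mol or less; of the 79 pairs whose gap is called in the gas phase, the order in the conductor-like model of toluene is the same in 76, the reverse in none and too close to call in 3; the class's count takes in this pair too.

For a further pair of this class, what the gap is in the gas phase serves as the estimate in the conductor-like model of toluene, and eight of ten stay within 0.7 kcal/mol of that; a barrier by itself moves by 2.2 kcal/mol in the median, at least twice as far as a gap (0.4 kcal/mol); the 0.7 kcal/mol comes from the spread of the gaps' moves and says nothing of the error of the continuum model.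

For this pair the gap's move is 0.2 kcal/mol: within the 0.7 kcal/mol that covers eight cases of ten; the pair's order holds: the hydroxymethyl member has the lower barrier in the gas phase and in the conductor-like model of toluene.

How often such an estimate holds was counted on some computed cases of the class; for further cases it may hold less often.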